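A forecaster working blind could see the drawn structures, the bonds that change, the level and the medium; it could see no number of the calculation, neither an energy nor a distance. The drawing before it is `C[B:2](C)[C@H:8]1[CH:5]=[CH:3][CH:9]=[C:4]1c1ccccc1>>C[B:2](C)[C@@:4]1(c2ccccc2)[CH:8]=[CH:5][CH:3]=[CH:9]1`. As drawn, from left to right, this step is a [1,5]-sigmatropic shift of a boryl group around a cyclopentadiene ring.

The ring of the reactant holds five carbon atoms and two double bonds. C8 is its saturated carbon and bears one hydrogen and B2, the boron atom with its two methyl groups. C4, the neighbour of C8, bears the phenyl group and is doubly bonded to C9, and the second double bond joins C5 and C3. In the product B2 and the phenyl group stand on the same ring carbon, C4, which is now saturated, and C8 keeps its hydrogen. B2-C4 forms and B2-C8 breaks. C8-C5 and C9-C3 rise to double bonds, while C4-C9 and C3-C5 drop to single bonds.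

From these structures the forecaster reasoned that the empty orbital on boron could interact with the diene while the old bond stretched. It pictured a bridged, three-centre transition state with boron bound partially to both C8 and C4. The forecaster argued that such electron-deficient bridging would keep the barrier below what a carbon-centred migrating group would need. It reasoned that the phenyl group would lose its conjugation with the diene once C4 became saturated. The forecaster concluded that the product should be somewhat less stable than the reactant. A step of that kind should have its transition state past the midpoint, and the bond to C4 should already be the shorter of the two bonds at boron. The forecaster judged that the transition state would be late.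

How high does the path climb? Barriers are counted from the minimum at the reactant end of the path; unless something else is named they are given in electronic energy, in the gas phase, at ωB97X-D/def2-SVP//B3LYP-D3(BJ)/def2-SVP. Continuum media enter first. Going from the gas phase to the SMD (solvation model based on density) continuum model of toluene at B3LYP-D3(BJ)/def2-SVP, in electronic energy, moves the barrier, counted from the reactant at its lowest located minimum, by 0.3 kcal/mol, which counts as about the same. Going from the gas phase to the SMD (solvation model based on density) continuum model of acetonitrile at B3LYP-D3(BJ)/def2-SVP, in electronic energy, moves the barrier, counted from the reactant at its lowest located minimum, by 0.5 kcal/mol, which counts as about the same. The gas-phase values come next. With the saddle point and the minima on both sides kept as optimised at B3LYP-D3(BJ)/def2-SVP, the barrier in electronic energy above the minimum at the reactant end of the path in the gas phase comes to 9.5 kcal/mol at B3LYP-D3(BJ)/def2-SVP, 9.5 kcal/mol at B3LYP-D3(BJ)/6-31G(d), 10.2 kcal/mol at B3LYP-D3(BJ)/def2-TZVP, 6.8 kcal/mol at M06-2X/6-31G(d) and 8.0 kcal/mol at ωB97X-D/def2-SVP. The blind forecast of 19.0 kcal/mol for the barrier in electronic energy above the minimum at the reactant end of the path at ωB97X-D/def2-SVP//B3LYP-D3(BJ)/def2-SVP in the gas phase lies 11.0 kcal/mol over the calculated value. The calculation assigns the step a 7.0 kcal/mol reaction energy in electronic energy between the minima at the two ends of the path at ωB97X-D/def2-SVP//B3LYP-D3(BJ)/def2-SVP in the gas phase.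

Turning to the saddle point, the calculation finds a single imaginary frequency of 237i cm-1. Of the stretching of the two forming and breaking bonds in the imaginary mode, B2-C8 makes up 69%.

The two bonds at boron frame the geometry. The optimised reactant has B2-C8 measuring 1.61 Å at the reactant end of the path. The optimised product has B2-C4 measuring 1.64 Å at the product end of the path. The forming bond shows up as B2-C4 measuring 1.76 Å at the transition state. The forecast of 1.98 Å for B2-C4 is 0.22 Å longer than the calculated value. For the breaking bond, the optimised structure has B2-C8 measuring 1.88 Å. The forecast of 2.08 Å for B2-C8 is 0.20 Å longer than the calculated value.

By bond order is meant the Wiberg bond order in the IAO basis, by charge the IAO charge, at B3LYP-D3(BJ)/def2-SVP. Boron is held by B2-C4 with a bond order of 0.57 at the transition state and B2-C8 with a bond order of 0.44. Around the ring come C8-C5 with a bond order of 1.37 and C9-C3 with a bond order of 1.52. Two more ring bonds appear as C4-C9 with a bond order of 1.18 and C3-C5 with a bond order of 1.37.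

The charges on the three atoms at the centre of the shift come next. Boron shows a charge of 0.34 e on B2 at the reactant end of the path beside a charge of 0.29 e on B2 at the transition state. The carbon that boron leaves shows a charge of -0.24 e on C8 at the reactant end of the path beside a charge of -0.18 e on C8 at the transition state. The carbon that boron reaches shows a charge of 0.02 e on C4 at the reactant end of the path beside a charge of -0.06 e on C4 at the transition state.

The position on the path remains. B2-C4 has covered 70% of the way to its product bond order, and B2-C8 has covered 62% of the way to its product bond order. The two forming and breaking bonds have made 66% of their change in bond order on average, with a synchronicity of 0.94 at the transition state. The blind forecast that the transition state would be late holds: the transition state is late.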